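The structures of `Cl/[CH:2]=[CH:3]/[CH:6]=[CH2:1].COC(=O)C[CH:5]=[O:4]>>COC(=O)C[C@H:5]1[C@@H:2](Cl)[CH:3]=[CH:6][CH2:1][O:4]1` carry their substituents on or next to the reacting atoms. Chlorine sits on C2, at one end of the conjugated chain, and C1 at the other end is a plain methylene end. C5 is the aldehyde carbon, doubly bonded to O4, and a methylene group links C5 to the ester group. The step drawn here, read from left to right, is a hetero-Diels-Alder reaction of a diene with a heterodienophile. C2-C5 and C1-O4 are the two new bonds. C5-O4 drops to a single bond, C2-C3 drops to a single bond, C6-C1 drops to a single bond, and C3-C6 rises to a double bond. The reacting atoms form a ring of six atoms in the endo transition state.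

The forecaster judged the electronic match of the two partners to be only moderate. It reasoned that the aldehyde was a weakly activated partner for a diene. It reasoned that the chlorine on C2 withdrew density and donated only weakly. It reasoned that the ester group could help the carbonyl only slightly. The barrier was expected to stand clearly above that of an all-carbon cycloaddition. The forecaster reasoned that trading the carbonyl pi bond and a carbon-carbon pi bond for one carbon-oxygen and one carbon-carbon single bond would be downhill. It argued that the strong carbonyl pi bond would make this change less downhill than the all-carbon case.

One saddle point can carry several barrier numbers, each correct for its own setting. The setting, unless another is named: electronic energy, ωB97M-V/def2-TZVP//B3LYP-D3(BJ)/def2-SVP, the gas phase, with a barrier measured from the separated molecules. The calculation arrives at a barrier that comes to 24.0 kcal/mol above the separated molecules, in electronic energy at ωB97M-V/def2-TZVP//B3LYP-D3(BJ)/def2-SVP in the gas phase. On the height of this climb: the blind forecast of 27.0 kcal/mol for the barrier in electronic energy above the separated molecules at ωB97M-V/def2-TZVP//B3LYP-D3(BJ)/def2-SVP in the gas phase proved 3.0 kcal/mol too high.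

The same geometries serve for other levels of theory. On the geometries optimised at B3LYP-D3(BJ)/def2-SVP, the saddle point's and those of the minima on both sides, the barrier in electronic energy above the separated molecules in the gas phase comes to 17.4 kcal/mol at B3LYP-D3(BJ)/def2-SVP, 28.6 kcal/mol at B3LYP/6-31G(d), 23.8 kcal/mol at M06-2X/def2-TZVP, 15.9 kcal/mol at PBE0-D3(BJ)/def2-SVP and 24.0 kcal/mol at ωB97M-V/def2-TZVP. Against the geometry's own level, from B3LYP-D3(BJ)/def2-SVP to B3LYP/6-31G(d)//B3LYP-D3(BJ)/def2-SVP the barrier, counted from the separated molecules, rises by 11.2 kcal/mol; both barriers are in electronic energy in the gas phase. On the same footing, from B3LYP-D3(BJ)/def2-SVP to M06-2X/def2-TZVP//B3LYP-D3(BJ)/def2-SVP the barrier, counted from the separated molecules, rises by 6.4 kcal/mol; both barriers are in electronic energy in the gas phase. The third comparison of this kind concerns a different functional: from B3LYP-D3(BJ)/def2-SVP to PBE0-D3(BJ)/def2-SVP//B3LYP-D3(BJ)/def2-SVP the barrier, counted from the separated molecules, falls by 1.5 kcal/mol; both barriers are in electronic energy in the gas phase.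

The last variation is the medium. At B3LYP-D3(BJ)/def2-SVP, in electronic energy, a conductor-like polarizable continuum model of acetonitrile in place of the gas phase raises the barrier, counted from the separated molecules, by 1.9 kcal/mol. At B3LYP-D3(BJ)/def2-SVP, in electronic energy, the SMD (solvation model based on density) continuum model of acetonitrile in place of the gas phase raises the barrier, counted from the separated molecules, by 1.7 kcal/mol. Turning to another solvent, at B3LYP-D3(BJ)/def2-SVP, in electronic energy, the SMD (solvation model based on density) continuum model of toluene in place of the gas phase raises the barrier, counted from the separated molecules, by 1.2 kcal/mol.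

The step leads on to the product, and its energy balance closes the account. The step shows a reaction energy of -19.6 kcal/mol between the minima at the two ends of the path, in electronic energy at B3LYP-D3(BJ)/def2-SVP in the gas phase. The same path has a reaction energy of -22.5 kcal/mol between the minima at the two ends of the path, in electronic energy at ωB97M-V/def2-TZVP//B3LYP-D3(BJ)/def2-SVP in the gas phase. The two sides show a reaction energy of -30.5 kcal/mol between the separate, relaxed molecules of the two sides, in electronic energy at ωB97M-V/def2-TZVP//B3LYP-D3(BJ)/def2-SVP in the gas phase. The blind forecast of -19.0 kcal/mol for the reaction energy in electronic energy between the separate, relaxed molecules of the two sides at ωB97M-V/def2-TZVP//B3LYP-D3(BJ)/def2-SVP in the gas phase proved 11.5 kcal/mol too high.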